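`C[C@@H:4]1[CH2:3][C:1](c2c(F)c(F)c(F)c(F)c2F)=[N:9]1>>C/[CH:4]=[N:9]/[C:1](c1c(F)c(F)c(F)c(F)c1F)=[CH2:3]`

`C[C@@H:4]1[CH2:3][C:1](C(=O)C(F)(F)F)=[N:9]1>>C/[CH:4]=[N:9]/[C:1](C(=O)C(F)(F)F)=[CH2:3]`

One class holds both reactions shown: taken from left to right as drawn, either one is a four-electron ring opening of a 1-azetine.

The group on C1 is the one thing that differs between the two: a pentafluorophenyl ring in the pentafluorophenyl member, a trifluoroacetyl group in the trifluoroacetyl member. On the left-hand side of each reaction stands a four-membered ring of three carbons and one nitrogen, with a methyl group on one ring carbon and a double bond from another ring carbon to the nitrogen. On the right-hand side of each stands an open chain: a methylene end, then the carbon bearing the varied group, then the nitrogen, then a carbon bearing the methyl group and one hydrogen. In the labels, C1 bears the varied group, C3 is the methylene carbon, N9 is the nitrogen and C4 bears the methyl group. In both members C3-C4 breaks. C3-C1 rises to a double bond, and N9-C4 rises to a double bond. C1-N9 drops to a single bond. C4 is a stereocentre on the left-hand side and is none on the right-hand side. On both sides the varied group stands directly on C1, an atom whose bonds change; C3 and N9 are the next atoms along from C1, and C4 lies beyond N9. The group is joined to C1 through a ring carbon in the pentafluorophenyl member and through its carbonyl carbon in the trifluoroacetyl member.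

Either member's reaction energy is a difference between the reactant and the product, each at its lowest located minimum: right-hand side less left-hand side; the four reaction energies are electronic energies, computed for the gas phase; structures are not part of the comparison: reactants and products are those optimised at B3LYP-D3(BJ)/def2-SVP for both levels; which member has the lower, that is the more negative, reaction energy is said only for differences above 1.0 kcal/mol.

For the reaction energy at B3LYP/def2-SVP the calculation returns -4.5 kcal/mol for the pentafluorophenyl member and -9.3 kcal/mol for the trifluoroacetyl member, so that the trifluoroacetyl member lies 4.8 kcal/mol lower.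

At B3LYP-D3(BJ)/def2-SVP the pentafluorophenyl member shows a reaction energy of -5.0 kcal/mol, the trifluoroacetyl member one of -9.7 kcal/mol; the two differ by 4.7 kcal/mol, with the trifluoroacetyl member the lower.

Subtracting the pentafluorophenyl member's reaction energy from the trifluoroacetyl member's gives the energy of a formal exchange: the trifluoroacetyl member's reaction forwards, the pentafluorophenyl member's backwards.

The pentafluorophenyl member's reaction energy shifts by -0.5 kcal/mol between B3LYP/def2-SVP and B3LYP-D3(BJ)/def2-SVP; the trifluoroacetyl member's shifts by -0.4 kcal/mol; the difference was -4.8 kcal/mol and becomes -4.7 kcal/mol: a change of 0.1 kcal/mol.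

In this class, where 399 pairs of 336 reactions are counted, a pair's difference changes by a median of 0.3 kcal/mol, against 1.0 kcal/mol for a reaction energy alone, both as sizes; in eight pairs out of ten the change is 0.7 kcal/mol or less; of 312 pairs with a lower member at B3LYP/def2-SVP, that member is still the lower at B3LYP-D3(BJ)/def2-SVP in 297, the other one in 1, and the call is too close in 14; this pair is part of that count.

For a pair of the class that was not counted, take the difference as it stands at B3LYP/def2-SVP and use that value at B3LYP-D3(BJ)/def2-SVP: eight pairs out of ten stay within 0.7 kcal/mol; the lower member stays the lower in 297 of 312 pairs that can be ranked; the 0.3 kcal/mol of a difference compares with 1.0 kcal/mol for a reaction energy on its own: at least double; the counts compare one setting with the other and give no verdict on either level.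

Carried over unchanged, this pair's difference would be off by 0.1 kcal/mol, within the 0.7 kcal/mol allowed; at B3LYP/def2-SVP as at B3LYP-D3(BJ)/def2-SVP, the lower reaction energy belongs to the trifluoroacetyl member.

How often such an estimate holds was counted on some computed cases of the class; for further cases it may hold less often.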